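`C[C:9]1(C)[CH:1]=[C:6](C(F)(F)F)[CH:8]=[CH:3][S:5]1`

Two methyl groups sit on C9, the saturated ring carbon, which is bonded to S5 on one side and to C1 on the other. The trifluoromethyl group stands on C6, between C1 and C8, while C3 carries a hydrogen and is bonded to S5. The ring holds six atoms, with double bonds between C1 and C6 and between C8 and C3. The reaction as drawn is `C[C:9]1(C)[CH:1]=[C:6](C(F)(F)F)[CH:8]=[CH:3][S:5]1>>C[C:9](C)=[CH:1]/[C:6](C(F)(F)F)=[CH:8]\[CH:3]=[S:5]`.

The step drawn here, read from left to right, is a six-electron ring opening of a 2H-thiopyran, in which the bond from sulfur to the saturated ring carbon breaks, to an open-chain thiocarbonyl compound with a cis middle double bond.

In the drawing, S5-C9 breaks. S5-C3, C9-C1 and C6-C8 each rise to a double bond, and C1-C6 and C8-C3 each drop to a single bond.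

From the structures one would expect six electrons to move in a cyclic array, and that should give a single transition state with no intermediate. The forecaster reasoned that the two methyl groups on C9 would weaken the bond to S5. Next the forecaster argued that the carbon-sulfur double bond of the open form would be a poor terminus. It reasoned that the trifluoromethyl group on C6 would withdraw density and leave the open form no more comfortable. The loss of the ring was mistakenly thought to sacrifice cyclic delocalization, which this ring lacks because the saturated C9 interrupts the conjugation. The forecaster concluded that the open chain would lie above the ring, and it inferred a late transition state close to the product. The forecaster judged that the labile bond and the unfavourable open form would pull against each other in setting the barrier.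

In what comes now, the setting, unless another is named: electronic energy, B3LYP-D3(BJ)/def2-SVP, the gas phase, with a barrier measured from the minimum at the reactant end of the path. Throughout, by bond order is meant the Wiberg bond order in the IAO basis.

The bond to read along the path is S5-C9. For S5-C9, the point at 50% of the stretch of the path in which the bonds change has an electronic energy at B3LYP-D3(BJ)/def2-SVP in the gas phase of 23.0 kcal/mol above the minimum at the reactant end of the path, with 2.47 Å for S5-C9 (bond order 0.49).

Where does the transition state lie? The transition state lies at 66% of the stretch of the path in which the bonds change.

How high is the barrier? The calculation finds a barrier that comes to 32.8 kcal/mol above the minimum at the reactant end of the path, in electronic energy at ωB97M-V/def2-TZVP//B3LYP-D3(BJ)/def2-SVP in the gas phase. The profile of the path itself has a barrier that comes to 24.2 kcal/mol above the minimum at the reactant end of the path, in electronic energy at B3LYP-D3(BJ)/def2-SVP in the gas phase. The blind forecast of 27.0 kcal/mol for the barrier in electronic energy above the minimum at the reactant end of the path at B3LYP-D3(BJ)/def2-SVP in the gas phase turned out 2.8 kcal/mol too high.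

As to position, the blind forecast that the transition state would be late holds: judged by how far the bond change has come at the transition state, 73% (under 40% early, over 60% late), the transition state is late; the per cent of the stretch says where it lies on the way, which is another measure.

Then, for S5-C9, the point at 74% of the stretch of the path in which the bonds change has an electronic energy at B3LYP-D3(BJ)/def2-SVP in the gas phase of 24.0 kcal/mol above the minimum at the reactant end of the path, with 2.71 Å for S5-C9 (bond order 0.21). At 74% of that stretch the path is not yet at its end: the energy there lies 4.4 kcal/mol above the minimum at the product end of the path. The calculation gives a 19.6 kcal/mol reaction energy between the minima at the two ends of the path, in electronic energy at B3LYP-D3(BJ)/def2-SVP in the gas phase. The blind forecast that the path would run in one stage holds: the path runs in one stage.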